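As drawn, `C/[CH:8]=[CH:2]/[CH2:1][O:4]/[CH:6]=[CH:9]\c1cccnc1` is an allyl vinyl ether. O4 links the methylene carbon C1 to the vinyl carbon C6. C9 carries a pyridyl ring, and C8 carries a methyl group. To reach `C[C@@H:8]([CH:2]=[CH2:1])[C@H:9](c1cccnc1)[CH:6]=[O:4]`, C9-C8 forms and O4-C1 breaks. C6-O4 rises to a double bond, as does C1-C2, while C9-C6 drops to a single bond, as does C2-C8. The reacting atoms form a ring of six atoms at the transition state, in a chair shape.

From the structures one would expect some resistance, since both ends of the new bond bear a substituent. The forecaster reasoned that the pyridyl ring is conjugated with the enol ether double bond in the reactant, and that losing this conjugation should push the barrier up. It reasoned that the same ring could stabilise the character developing at C9 on the way, so the net effect on the barrier was expected to be limited. The forecaster thought that the driving force would come from trading a carbon-carbon pi bond and a carbon-oxygen single bond for a carbonyl group and a carbon-carbon single bond. It expected the lost conjugation and the two adjacent stereocentres of the product to trim that gain.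

A convention comes before any value: energies are given in electronic energy at ωB97M-V/def2-TZVP//B3LYP-D3(BJ)/def2-SVP in the gas phase, unless something else is named, and a barrier is counted from the reactant at its lowest located minimum. For the rearrangement the calculation finds a barrier of 30.1 kcal/mol in electronic energy above the reactant at its lowest located minimum at ωB97M-V/def2-TZVP//B3LYP-D3(BJ)/def2-SVP in the gas phase. On this height, the blind forecast of 27.0 kcal/mol for the barrier in electronic energy above the reactant at its lowest located minimum at ωB97M-V/def2-TZVP//B3LYP-D3(BJ)/def2-SVP in the gas phase came out 3.1 kcal/mol too low. The two sides of the equation are separated by a reaction energy of -13.1 kcal/mol in electronic energy between the separate, relaxed molecules of the two sides at ωB97M-V/def2-TZVP//B3LYP-D3(BJ)/def2-SVP in the gas phase. The blind forecast of -14.0 kcal/mol for the reaction energy in electronic energy between the separate, relaxed molecules of the two sides at ωB97M-V/def2-TZVP//B3LYP-D3(BJ)/def2-SVP in the gas phase came out 0.9 kcal/mol too low, which counts as a hit.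

The same saddle point can be quoted in other kinds of energy. With the vibrational ground level included, going from electronic energy to electronic energy with zero-point energy at B3LYP-D3(BJ)/def2-SVP in the gas phase lowers the barrier, counted from the reactant at its lowest located minimum, by 1.5 kcal/mol. The enthalpy of activation is the difference in enthalpy between the transition state and the reactant, that is, the electronic energy difference together with the zero-point and thermal terms. For this quantity, going from electronic energy to enthalpy at B3LYP-D3(BJ)/def2-SVP in the gas phase lowers the barrier, counted from the reactant at its lowest located minimum, by 2.0 kcal/mol. Next in line is the harmonic free energy, where going from electronic energy to free energy (harmonic, 1 atm) at B3LYP-D3(BJ)/def2-SVP in the gas phase moves the barrier, counted from the reactant at its lowest located minimum, by 0.7 kcal/mol, which counts as about the same. Once the low modes are treated after Grimme, going from electronic energy to free energy (low modes after Grimme, 1 atm) at B3LYP-D3(BJ)/def2-SVP in the gas phase moves the barrier, counted from the reactant at its lowest located minimum, by 0.3 kcal/mol, which counts as about the same. At the other standard state the computed result is a barrier of 29.8 kcal/mol in free energy (low modes after Grimme, 1 M) above the reactant at its lowest located minimum at ωB97M-V/def2-TZVP//B3LYP-D3(BJ)/def2-SVP in the gas phase.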